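The bonds to be made and broken are named by the atom labels of the reaction as drawn, `c1cc(-[c:8]2nc[cH:2][n:4][n:3]2)co1.Fc1cccc([C:7]#[CH:6])c1>>Fc1cccc(-[c:7]2[c:8](-c3ccoc3)nc[cH:2][cH:6]2)c1.[N:3]#[N:4]`. The step drawn here, read from left to right, is a Diels-Alder reaction of a triazine or pyridazine with an alkyne in which dinitrogen leaves in the same kinetic step. From the saddle point the path followed at this level leads down to the aromatic ring and dinitrogen and passes the bicyclic adduct's geometry without stopping at a minimum. The diene is the triazine `[cH:2]1cn[c:8](-c2ccoc2)[n:3][n:4]1`, a six-membered ring that runs from C8 through N3, N4 and C2, then through an unlabelled carbon bearing hydrogen and an unlabelled nitrogen, and back to C8. C8 and C2 stand opposite each other in this ring. C8 bears a furan ring, bound through a carbon beta to the furan oxygen, and C2 bears a hydrogen. The partner is the terminal alkyne `[CH:6]#[C:7]c1cccc(F)c1`, with C6-C7 as its triple bond. C6 bears a hydrogen, and C7 bears a phenyl ring with a fluorine meta to the alkyne. Two bonds form: C2-C6 joins the two hydrogen-bearing carbons, and C8-C7 joins the two carbons that bear rings. Two bonds break: C2-N4 and N3-C8, the links that hold N3 and N4 in the triazine ring. N3 and N4 leave as `[N:3]#[N:4]`, with N4-N3 as its triple bond. The new six-membered ring of `Fc1cccc(-[c:7]2[cH:6][cH:2]cn[c:8]2-c2ccoc2)c1` is a pyridine closed by C2-C6 and C8-C7, with C6-C7 as a ring bond. In it the furan ring on C8 and the fluorophenyl ring on C7 stand on neighbouring carbons, and C2 and C6 each bear one hydrogen. B3LYP-D3(BJ)/def2-SVP for energies, geometries and harmonic frequencies alike, ideal gases at 298.15 K and 1 atm each; in this class two molecules meet at the saddle point, and barriers count from the separated molecules. The Gibbs free energy of activation is the electronic barrier plus the changes in zero-point energy and thermal enthalpy, plus the entropy term, which is minus the temperature times the change in entropy. A correction of +14.6 kcal/mol leads from this step's barrier of 15.2 kcal/mol in electronic energy to 29.8 kcal/mol in free energy. At the saddle point the two partners travel and tumble as one body; the free motion that is lost shows in the entropy term, +14.5 kcal/mol by itself. With 296 of the class's steps counted the median correction is +14.1 kcal/mol; four in five range from +12.9 kcal/mol to +15.4 kcal/mol; the step told here lies inside that range. The electronic barrier of a further step, raised by 14.1 kcal/mol, estimates the barrier in free energy; the margin, 1.3 kcal/mol, was enough for at least four in five counted steps. Here: 15.2 kcal/mol plus 14.1 kcal/mol makes 29.3 kcal/mol, against 29.8 kcal/mol computed: 0.5 kcal/mol apart, inside the margin. With the geometries unchanged, a better level, ωB97M-V/def2-TZVP, gives this step an electronic barrier of 23.6 kcal/mol.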